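Student: The barrier of this azide and alkyne step can be quoted as so many numbers, so what does each one mean?

Tutor: Start with the drawing, before any energy: `N#CC[N:2]=[N+:5]=[N-:6].c1cncc(C[C:4]#[CH:7])c1>>N#CC[n:2]1[n:5][n:6][cH:7][c:4]1Cc1cccnc1`. N2 carries a methylene group, and that methylene bears a cyano group. C4 is the inner alkyne carbon, and a second methylene links it to a pyridine ring. C7 is the terminal alkyne carbon and carries a hydrogen. Two bonds form, N2-C4 and N6-C7. The drawn product holds a five-membered ring.

The step drawn here, read from left to right, is a 1,3-dipolar cycloaddition of an azide to an alkyne.

From the structures alone, what should one have thought? The forecaster reasoned that the cyano group would act on the azide only through the saturated carbon. It assumed that the methylene would insulate the pyridine ring from the alkyne. It reasoned that neither partner would be strongly polarized and that the orbital gap would be large. One would expect C4 beside N2 to add a slight cost. The forecaster expected a barrier somewhat above that of the simplest parent system. It reasoned that two pi bonds would become two sigma bonds and that an aromatic ring would form. The step should then run strongly downhill, with the alkyl substituents expected to change little.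

Now to the calculation. The setting, unless another is named: electronic energy, ωB97M-V/def2-TZVP//B3LYP-D3(BJ)/def2-SVP, the gas phase, with a barrier measured from the separated molecules. For the step before us, the calculation gives a barrier of 15.9 kcal/mol in electronic energy above the separated molecules at ωB97M-V/def2-TZVP//B3LYP-D3(BJ)/def2-SVP in the gas phase. As for the height itself, the blind forecast of 26.5 kcal/mol for the barrier in electronic energy above the separated molecules at ωB97M-V/def2-TZVP//B3LYP-D3(BJ)/def2-SVP in the gas phase proved 10.6 kcal/mol too high.

That bare electronic value is where we begin, and the other kinds of energy come one at a time. Zero-point energy is the vibrational energy that a molecule keeps even at its lowest level. With that term included, the climb comes out as a barrier of 16.7 kcal/mol in electronic energy with zero-point energy above the separated molecules at ωB97M-V/def2-TZVP//B3LYP-D3(BJ)/def2-SVP in the gas phase. Enthalpy brings a barrier of 16.3 kcal/mol in enthalpy above the separated molecules at ωB97M-V/def2-TZVP//B3LYP-D3(BJ)/def2-SVP in the gas phase. Free energy comes next, with a barrier of 30.3 kcal/mol in free energy (harmonic, 1 atm) above the separated molecules at ωB97M-V/def2-TZVP//B3LYP-D3(BJ)/def2-SVP in the gas phase. The low modes get their own treatment in a barrier of 30.9 kcal/mol in free energy (low modes after Grimme, 1 atm) above the separated molecules at ωB97M-V/def2-TZVP//B3LYP-D3(BJ)/def2-SVP in the gas phase. For the other standard state, the calculation has a barrier of 28.4 kcal/mol in free energy (harmonic, 1 M) above the separated molecules at ωB97M-V/def2-TZVP//B3LYP-D3(BJ)/def2-SVP in the gas phase and a barrier of 29.0 kcal/mol in free energy (low modes after Grimme, 1 M) above the separated molecules at ωB97M-V/def2-TZVP//B3LYP-D3(BJ)/def2-SVP in the gas phase.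

Student: And where does the count begin?

Tutor: On a second count, the saddle point stands at a barrier of 23.7 kcal/mol in electronic energy above the complex of the two partners at ωB97M-V/def2-TZVP//B3LYP-D3(BJ)/def2-SVP in the gas phase. The same zero in free energy offers a barrier of 25.0 kcal/mol in free energy (low modes after Grimme, 1 atm) above the complex of the two partners at ωB97M-V/def2-TZVP//B3LYP-D3(BJ)/def2-SVP in the gas phase.

Last comes where the step leads. The path has a reaction energy that comes to -67.2 kcal/mol in electronic energy between the minima at the two ends of the path at ωB97M-V/def2-TZVP//B3LYP-D3(BJ)/def2-SVP in the gas phase. The two sides show a reaction energy that comes to -76.4 kcal/mol in electronic energy between the separate, relaxed molecules of the two sides at ωB97M-V/def2-TZVP//B3LYP-D3(BJ)/def2-SVP in the gas phase. The blind forecast of -61.0 kcal/mol for the reaction energy in electronic energy between the separate, relaxed molecules of the two sides at ωB97M-V/def2-TZVP//B3LYP-D3(BJ)/def2-SVP in the gas phase proved 15.4 kcal/mol too high.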